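Let us start with the bonds. In `O=[C:2]1[CH:6]=[CH:8][NH:1]1` the bond N1-C2 breaks, and that is the only bond of the four-membered ring that is lost. Around it the drawn structure shifts: C2-C6 rises to a double bond, C8-C6 drops to a single bond, and N1-C8 rises to a double bond. What we get is an open chain with an imine at one end and a ketene at the other.

Now the fork. We can write the opening as `O=[C:2]1[CH:6]=[CH:8][NH:1]1>>[H]/[N:1]=[CH:8]/[CH:6]=[C:2]=O`, which we call path 1, or as `O=[C:2]1[CH:6]=[CH:8][NH:1]1>>[H]/[N:1]=[CH:8]\[CH:6]=[C:2]=O`, which we call path 2. The list of changing bonds is identical for both. The products `[H]/N=C/C=C=O` and `[H]/N=C\C=C=O` differ in the arrangement drawn about the imine double bond, with the hydrogen on nitrogen placed one way or the other relative to the carbon chain. On both paths the reacting atoms form a ring of four atoms at the saddle point.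

We put three questions on the board. How far apart are N1 and C2 when each path reaches its saddle point? How high is each barrier from the common starting ring? And which of the two open chains lies further down in energy?

We take the geometry as our opening item. The optimised saddle point gives us N1-C2 measuring 1.86 Å at the transition state of path 1. Turning to the other opening, we find N1-C2 measuring 2.11 Å at the transition state of path 2. As for where these saddle points stand along the way, by bond order is meant the Wiberg bond order in the IAO basis, at B3LYP-D3(BJ)/def2-SVP, and the transition state is central in both paths.

Next we need energies, and a convention for them: energies are given in electronic energy at ωB97M-V/def2-TZVP//B3LYP-D3(BJ)/def2-SVP in the gas phase, unless something else is named, and a barrier is counted from the minimum at the reactant end of the path. In the calculation, from path 1 to path 2 the barrier in electronic energy above the minimum at the reactant end of the path at ωB97M-V/def2-TZVP//B3LYP-D3(BJ)/def2-SVP in the gas phase goes up by 17.3 kcal/mol, from 9.9 kcal/mol to 27.2 kcal/mol. Of the fork as a whole we can write that path 1 is favoured over path 2, of the paths computed.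

We also have a second pair of barriers to put on the board. Path 1 has a barrier on path 1 of 7.2 kcal/mol in electronic energy above the minimum at the reactant end of the path at B3LYP-D3(BJ)/def2-SVP in the gas phase. Path 2 has a barrier on path 2 of 24.4 kcal/mol in electronic energy above the minimum at the reactant end of the path at B3LYP-D3(BJ)/def2-SVP in the gas phase.

What about the two product chains? For the ends of the paths, the reaction energy in electronic energy between the minima at the two ends of the path at ωB97M-V/def2-TZVP//B3LYP-D3(BJ)/def2-SVP in the gas phase on path 1, -10.6 kcal/mol, is lower than that on path 2, -7.9 kcal/mol.

We come back to the geometry for the final item on the board. Does the N1-C2 distance at the transition state go along with the barrier in this pair?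

In this pair the lower barrier in electronic energy above the minimum at the reactant end of the path at ωB97M-V/def2-TZVP//B3LYP-D3(BJ)/def2-SVP in the gas phase goes with the shorter N1-C2 distance at the transition state.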